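`CC(=O)[CH:9]=[N+:1]=[N-:4].CO[C:5](C)=[CH2:2]`

I start with the ring. Five atoms carry every change: C9, N1, N4, C2 and C5. Three of them come from one molecule, two from the other. The three-atom piece is `CC(=O)[CH:9]=[N+:1]=[N-:4]`. There C9 bears a hydrogen and an acetyl group, N1 is the middle nitrogen with the formal positive charge, and N4 is the terminal nitrogen with the formal negative charge. The two-atom piece is `CO[C:5](C)=[CH2:2]`. C5 carries a methoxy group and a methyl group. C2 is the methylene end.

Now I write down what has to happen to reach `CO[C@:5]1(C)[C@H:9](C(C)=O)[N:1]=[N:4][CH2:2]1`. C9-C5 forms. N4-C2 forms. That closes the ring. Inside the old fragments, C9-N1 drops to a single bond, and C5-C2 drops to a single bond. N1 and N4 are still drawn as a double bond in the product, now without formal charges. I note the connectivity: the substituted carbon C5 ends up next to the acetyl-bearing C9, and the methylene C2 ends up on nitrogen. In the product C5 has four different neighbours and C9 keeps its hydrogen, and both are drawn as stereocentres.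

My questions. Where do the four end atoms stand when the bonds begin to change, and what is the energy there? How high is the top? Where on the way does the top lie? Does the path pause anywhere? What is left to do near the product end?

I need conventions before any number. On energies, what follows is electronic energy at B3LYP-D3(BJ)/def2-SVP in the gas phase wherever nothing else is named, with each barrier counted from the complex of the two partners. On bonding, by bond order is meant the Wiberg bond order in the IAO basis, by charge the IAO charge.

I begin at the reactant end and look at the two gaps, C9 to C5 and N4 to C2. In the calculation, at 3% of the stretch of the path in which the bonds change the electronic energy at B3LYP-D3(BJ)/def2-SVP in the gas phase is 14.7 kcal/mol above the complex of the two partners, with C9-C5 at 2.67 Å (bond order 0.05), N4-C2 at 2.46 Å (0.06).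

Next I look for the summit. On its position, the transition state lies at 44% of the stretch of the path in which the bonds change. I want the same two gaps there, with their bond orders. The computed path says that at 44% of the stretch of the path in which the bonds change the electronic energy at B3LYP-D3(BJ)/def2-SVP in the gas phase is 28.8 kcal/mol above the complex of the two partners, with C9-C5 at 2.27 Å (bond order 0.34), N4-C2 at 2.05 Å (0.45). How does this place the saddle point on the scale of bond change? Here judged by how far the bond changes have come, the transition state is central.

Now the height itself. The climb comes out as a barrier in electronic energy above the complex of the two partners at B3LYP-D3(BJ)/def2-SVP in the gas phase that comes to 28.8 kcal/mol. On the same geometries the second method gives a barrier in electronic energy above the complex of the two partners at ωB97M-V/def2-TZVP//B3LYP-D3(BJ)/def2-SVP in the gas phase that comes to 32.3 kcal/mol.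

Then the two new bonds, each taken alone. For the carbon-carbon contact, C9-C5 is half changed at 55% of the stretch of the path in which the bonds change. For the nitrogen-carbon contact, N4-C2 is half changed at 48% of that stretch.

Is there a resting place anywhere between the ends? As for the profile, the path has a single stage.

I move on to the product end. The ring is what I check now: the two closing distances, their bond orders, and the energy that remains. Close to the finished ring, at 96% of the stretch of the path in which the bonds change the electronic energy at B3LYP-D3(BJ)/def2-SVP in the gas phase is 0.9 kcal/mol above the complex of the two partners, with C9-C5 at 1.74 Å (bond order 0.84), N4-C2 at 1.56 Å (0.95).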